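`N[NH:6]/[N:4]=[C:1](/[NH2:9])[CH3:7]`

What has to be known comes from the bonds. C7-H6 forms. C7-C1 breaks, and N6-H6 breaks. The whole change is `N[NH:6]/[N:4]=[C:1](/[NH2:9])[CH3:7]>>[CH4:7].N/[N:6]=[N:4]/[C-:1]=[NH2+:9]`.

In the reactant `N[NH:6]/[N:4]=[C:1](/[NH2:9])[CH3:7]` the methyl carbon C7 is attached to C1. C1 also carries the amino nitrogen N9 and is doubly bonded to N4. N4 is joined to N6, and N6 holds the hydrogen H6 and a further amino group. The products are methane, `[CH4:7]`, and the fragment `N/[N:6]=[N:4]/[C-:1]=[NH2+:9]`. In that fragment C1 is drawn with a negative formal charge and N9 with a positive one. The link between N6 and N4, single in the reactant, is drawn double in the fragment; C1-N9 likewise goes from single to double, and C1-N4 from double to single. The methyl group therefore has to leave C1 and pick up H6 from N6, two atoms further along the chain.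

Four questions stay open, and the drawing answers none of them. Where do the three changing bonds stand at the two ends of the stretch in which they change? Where in that stretch does the transition state lie? Do the bonds change in one go or in separate phases? How high is the barrier?

Two conventions are needed before any figure can be read. For every statement on how strongly two atoms are bound, the bond orders are of Wiberg's kind, in the IAO basis. For every energy, barriers are counted from the minimum at the reactant end of the path; unless something else is named they are given in electronic energy, in the gas phase, at B3LYP-D3(BJ)/def2-SVP.

Start at the reactant end and look at three things: how long the link from C7 to C1 is, whether H6 still belongs to N6, and how distant H6 is from C7. In the computed path, 1% into the stretch of the path in which the bonds change, the electronic energy at B3LYP-D3(BJ)/def2-SVP in the gas phase stands at 29.8 kcal/mol above the minimum at the reactant end of the path; C7-H6 is 1.99 Å long (bond order 0.02), C7-C1 is 1.75 Å long (0.91), N6-H6 is 1.01 Å long (0.87).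

The next thing to know is where the top of the path sits. According to the calculation, the transition state lies at 54% of the stretch of the path in which the bonds change. A position alone says nothing about the state of the bonds there, and that has to be asked separately. Judged by how far the bond changes have come, the transition state is central.

What about the bonds relative to each other at that point? For the breaking pair, at the transition state, C7-C1 is further along than N6-H6. For the two bonds that involve H6, at the transition state, N6-H6 and C7-H6 are about equally far along. Is there a pause anywhere between these events? Along the path the bonds change in one stage.

Now the height. The climb to the saddle point comes out as a barrier of 73.6 kcal/mol in electronic energy above the minimum at the reactant end of the path at B3LYP-D3(BJ)/def2-SVP in the gas phase. One method is one opinion, and a sceptic asks for another on the same geometry; the second evaluation yields a barrier of 83.3 kcal/mol in electronic energy above the minimum at the reactant end of the path at ωB97M-V/def2-TZVP//B3LYP-D3(BJ)/def2-SVP in the gas phase.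

What remains is the product end. The same three distances are worth checking again: is the former H6 now held by C7, how distant is the methyl carbon from C1, and what is left between N6 and H6? There, 99% into the stretch of the path in which the bonds change, the electronic energy at B3LYP-D3(BJ)/def2-SVP in the gas phase stands at 50.2 kcal/mol above the minimum at the reactant end of the path; C7-H6 is 1.10 Å long (bond order 0.90), C7-C1 is 2.62 Å long (0.04), N6-H6 is 1.86 Å long (0.06).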